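A: Start with the drawn structure, `C=[CH:1][C:2]1(N(C)N)[C:3](=O)[CH2:6]1`. The ring has three carbons: C2, C3 and C6. C2 carries a vinyl group through C1 and also a hydrazino nitrogen that bears a methyl group. C3 is the carbonyl carbon, and C6 is a methylene.

B: And the product?

A: `C=[CH:1][C:3](=O)[C:2](N(C)N)=[CH2:6]`, an open chain. The vinyl carbon C1 now sits on the carbonyl carbon. C3-C1 forms, C2-C1 breaks, C3-C6 breaks, and C2-C6 rises to a double bond. The nitrogen stays on C2, which ends up as one end of the new alkene.

B: So a vinyl shift between neighbouring ring carbons, joined to a ring opening. What would one say from the drawing alone?

A: A forecaster who saw only the structures expected the migration to come first. It reasoned that the vinyl group could bridge C2 and C3 through its pi system, and that the nitrogen lone pair should help C2 let the group go. The forecaster pictured the ring cleavage as finishing afterwards, so it expected one saddle point but a path in two stages. The forecaster thought the bridged arrangement at the carbonyl carbon should cost something, and it guessed a barrier on that ground. It expected the saddle point to lie near the middle of the path.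

B: Then walk the path. What are the conventions?

A: For the energies, the level is B3LYP-D3(BJ)/def2-SVP in the gas phase and the energies are given in electronic energy, unless something else is named; a barrier is counted from the minimum at the reactant end of the path. For the bonds, the bond orders are of Wiberg's kind, in the IAO basis.

B: Take a point near the reactant end and look at the ring bond beside the two bonds to C1.

A: There, at 24% of the stretch of the path in which the bonds change the electronic energy at B3LYP-D3(BJ)/def2-SVP in the gas phase is 36.0 kcal/mol above the minimum at the reactant end of the path, with C3-C1 at 2.14 Å (bond order 0.10), C3-C6 at 1.99 Å (0.63), C2-C1 at 1.53 Å (0.92).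

B: Where does each bond reach its midpoint?

A: For the ring bond, C3-C6 is half changed at 34% of the stretch of the path in which the bonds change. For the new bond to the carbonyl carbon, C3-C1 is half changed at 63% of that stretch.

B: That answers my question on the sequence.

A: On that sequence, the blind forecast that C3-C1 would change before C3-C6 along the path does not hold: along the path C3-C1 lags behind C3-C6. Along the path C2-C1 lags behind C3-C6.

B: What do the four reacting atoms look like at the top?

A: They form a ring of four atoms, C1, C2, C3 and C6. In the calculation, at 59% of the stretch of the path in which the bonds change the electronic energy at B3LYP-D3(BJ)/def2-SVP in the gas phase is 59.7 kcal/mol above the minimum at the reactant end of the path, with C3-C1 at 1.79 Å (bond order 0.46), C3-C6 at 2.29 Å (0.29), C2-C1 at 1.75 Å (0.60).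

B: How is its position judged?

A: The blind forecast that the transition state would be central holds: judged by how far the bond changes have come, the transition state is central.

B: And the number of stages?

A: As to the shape of the path, the forecast that the path would run in two stages does not hold: the path runs in one stage.

B: Now the height of the climb.

A: The path's own top corresponds to a barrier of 59.7 kcal/mol in electronic energy above the minimum at the reactant end of the path at B3LYP-D3(BJ)/def2-SVP in the gas phase. A single-point energy on the same geometries yields a barrier of 62.0 kcal/mol in electronic energy above the minimum at the reactant end of the path at ωB97M-V/def2-TZVP//B3LYP-D3(BJ)/def2-SVP in the gas phase.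

B: Set against the estimate?

A: Concerning the height, the blind forecast of 31.0 kcal/mol for the barrier in electronic energy above the minimum at the reactant end of the path at B3LYP-D3(BJ)/def2-SVP in the gas phase lies 28.7 kcal/mol under the calculated value.

B: Finish at the product end, with the same three bonds.

A: At the end of the stretch, at 100% of the stretch of the path in which the bonds change the electronic energy at B3LYP-D3(BJ)/def2-SVP in the gas phase is 6.0 kcal/mol above the minimum at the reactant end of the path, with C3-C1 at 1.54 Å (bond order 0.92), C3-C6 at 2.38 Å (0.04), C2-C1 at 2.25 Å (0.03).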